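Start with the groups on and next to the reacting atoms, in the reaction as drawn: `CC(=O)[N-:8][N+:6](C)=[CH2:7].C[C:1](C#N)=[CH2:2]>>CC(=O)[N:8]1[N:6](C)[CH2:7][CH2:2][C@:1]1(C)C#N`. The step drawn here, read from left to right, is a 1,3-dipolar cycloaddition of an azomethine imine to an alkene. In the azomethine imine `CC(=O)[N-:8][N+:6](C)=[CH2:7]`, an acetyl group sits on N8, which carries the formal negative charge. The middle atom, N6, carries the formal positive charge and a methyl group, and it is double-bonded to C7, an unsubstituted methylene carbon. The alkene `C[C:1](C#N)=[CH2:2]` has two different ends: C2 is a methylene end with two hydrogens, and C1 carries a methyl group and a cyano group. Two new bonds join the molecules. C7-C2 forms between the two methylene carbons, and N8-C1 forms between the acetylated nitrogen and the substituted alkene carbon. In the same step, C7-N6 drops to a single bond and C2-C1 drops to a single bond. The product `CC(=O)[N:8]1[N:6](C)[CH2:7][CH2:2][C@:1]1(C)C#N` has a new five-membered ring, and its formal charges are gone: N8 and N6 are neutral ring nitrogens bearing acetyl and methyl, C7 and C2 are ring methylene groups, and C1 is a stereocentre bearing methyl and cyano. In this class two molecules meet at the saddle point; level, geometries and harmonic frequencies: B3LYP-D3(BJ)/def2-SVP; ideal gases, 298.15 K, 1 atm each; barriers count from the separated molecules. This step's numbers are for its exo transition state, which lies above the endo one. Zero-point energy, thermal enthalpy and entropy all change on the way up; the first two changes, and minus the temperature times the third, make the electronic barrier a free energy of activation. This step's barrier: 4.7 kcal/mol in electronic energy, 19.3 kcal/mol in free energy; the correction is +14.6 kcal/mol. +13.7 kcal/mol is the entropy term by itself: where two molecules moved and turned freely, one unit does so at the saddle point, and the rest has become vibration. 101 steps of the class are counted: their median correction is +14.6 kcal/mol, and four of five run from +13.8 kcal/mol to +15.4 kcal/mol; this step's correction lies inside that range. With 14.6 kcal/mol added, the electronic barrier met the barrier in free energy within 0.8 kcal/mol in at least four of five counted steps; the same serves for a further step of the class. Here: 4.7 kcal/mol plus 14.6 kcal/mol makes 19.3 kcal/mol, against 19.3 kcal/mol computed: 0.0 kcal/mol apart, inside the margin.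

How often such an estimate holds was counted on some computed cases of the class; for further cases it may hold less often.

B3LYP-D3(BJ)/def2-SVP puts this step's electronic barrier too low: on the same geometries ωB97M-V/def2-TZVP gives 11.9 kcal/mol.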